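As drawn in `COC(OC)[N+:1]([B-:3](Cl)(Cl)[CH2:6][CH:5]=[CH2:9])=[CH2:4]>>COC(OC)[N:1]([B:3](Cl)Cl)[CH2:4][CH2:9][CH:5]=[CH2:6]`, the nitrogen N1 carries a formal positive charge and a carbon bearing two methoxy groups, with a double bond to the methylene carbon C4 and a single bond to B3. The boron B3 carries a formal negative charge, two chlorine atoms and the allyl group, attached through its methylene carbon C6; C5 is the next carbon of that group, and the terminal methylene carbon C9 is joined to C5 by a double bond. As drawn, from left to right, this step is a transfer of the allyl group from boron to the imine carbon within the adduct of an allylborane with an imine, over a ring of six, giving an aminoborane. The new bond C9-C4 forms between the terminal allyl carbon and the imine carbon, and C6-B3 breaks. C9-C5 drops to a single bond, C5-C6 rises to a double bond, and N1-C4 drops to a single bond. The formal charges of the reactant are absent from the product. In the product, N1 is bonded to B3, to C4 and to the carbon with the two methoxy groups, and B3 has three neighbours: N1 and the two chlorine atoms. A chain of four carbons runs from N1 through C4, C9 and C5 and ends at C6, now a terminal methylene carbon.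

Barriers are heights above the reactant at its lowest located minimum; the level is B3LYP-D3(BJ)/def2-SVP throughout, and the kind of energy is electronic; no structure was relaxed in a solvent model: each such model acts on the gas-phase geometries as they are. The barrier of this step is 3.1 kcal/mol in the gas phase, 3.7 kcal/mol in a conductor-like polarizable continuum model of acetonitrile: the change of medium shifts the barrier by +0.6 kcal/mol. Across the 81 steps counted in this class, the shift of the barrier has +2.1 kcal/mol as its median and +0.9 kcal/mol to +3.2 kcal/mol as the span of eight in ten; this step is one of the counted; it lies below that span. For a further step that belongs to this class, the estimate of the barrier in the conductor-like model of acetonitrile is the value in the gas phase plus 2.1 kcal/mol; that estimate has a margin of 1.2 kcal/mol (so far does the span reach from its median); that margin is on the change of medium alone; with 1.2 kcal/mol of margin on 2.1 kcal/mol, eight cases of ten share the sign of the shift, while its size runs from +0.9 kcal/mol to +3.2 kcal/mol. Taking this step as the case, 3.1 kcal/mol plus 2.1 kcal/mol is 5.2 kcal/mol, beside 3.7 kcal/mol computed in the conductor-like model of acetonitrile, and that leaves 1.5 kcal/mol, outside the margin; without the 2.1 kcal/mol of the rule the gap is 0.6 kcal/mol, the smaller of the two: here the 2.1 kcal/mol takes the estimate further off.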